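`Br[C@@H:2]1[CH2:5][C:9](c2ccccc2)=[N:7]1>>Br/[CH:2]=[N:7]/[C:9](c1ccccc1)=[CH2:5]`

`FC(F)(F)O[C@H:2]1[CH2:5][C:9](c2ccccc2)=[N:7]1>>FC(F)(F)O/[CH:2]=[N:7]/[C:9](c1ccccc1)=[CH2:5]`

One class holds both reactions shown: taken from left to right as drawn, either one is a four-electron ring opening of a 1-azetine.

The bromo member and the trifluoromethoxy member share one skeleton: each left-hand side is a four-membered ring of three carbons and one nitrogen, and a phenyl group stands on one of the ring carbons. Around the ring, N7 is double-bonded to C9, the carbon that bears the phenyl group; C9 is bonded to the methylene carbon C5; C5 is bonded to C2; and C2 is bonded to N7. Each right-hand side is an open chain, and the four-membered ring is gone: C5 stands at one end of the chain as a terminal methylene group, and C2 stands near the other end. For both reactions the changes between the two sides are the same. C5-C2 breaks. N7-C2 rises to a double bond, C5-C9 rises to a double bond, and C9-N7 drops to a single bond. The one group that is changed is the substituent on C2: a bromine atom in the bromo member, and a trifluoromethoxy group, bound through its oxygen, in the trifluoromethoxy member. On the left-hand side this group sits directly on a ring atom at one end of the bond that breaks. On the right-hand side it sits on that atom again, now a carbon of the double bond to N7.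

The four reaction energies are electronic energies, computed for the gas phase; the structures of reactants and products were optimised once, at B3LYP-D3(BJ)/def2-SVP, and both levels use them; for both members the reaction energy is taken between the reactant and the product, each at its lowest located minimum, right-hand side less left-hand side; lower means further towards the negative; at 1.0 kcal/mol or less apart, two reaction energies are too close to call.

The reaction energies at B3LYP/def2-SVP are -2.7 kcal/mol (the bromo member) and -5.7 kcal/mol (the trifluoromethoxy member): a difference of 3.0 kcal/mol, and the trifluoromethoxy member lies lower.

Taken at B3LYP-D3(BJ)/def2-SVP, the reaction energy is -3.1 kcal/mol in the bromo member's case and -6.8 kcal/mol in the trifluoromethoxy member's: the trifluoromethoxy member is lower in reaction energy by 3.7 kcal/mol.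

The difference, the trifluoromethoxy member's reaction energy less the bromo member's, is itself a reaction energy: that of a formal exchange, the trifluoromethoxy member's reaction run forwards and the bromo member's run backwards.

As the level changes, the bromo member's reaction energy shifts by -0.4 kcal/mol, the trifluoromethoxy member's by -1.1 kcal/mol; the difference was -3.0 kcal/mol and becomes -3.7 kcal/mol: a change of 0.7 kcal/mol.

For this class the count runs over 399 pairs, which draw on 336 reactions: 0.3 kcal/mol is the median size of a difference's change, 1.0 kcal/mol that of a reaction energy's shift; in eight pairs out of ten the change is 0.7 kcal/mol or less; a lower member can be named at B3LYP/def2-SVP in 312 pairs: at B3LYP-D3(BJ)/def2-SVP the same member is lower in 297, the other in 1, and the call is too close in 14; this pair is part of that count.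

If a further pair from the class is to be judged, take the difference as it stands at B3LYP/def2-SVP and use that value at B3LYP-D3(BJ)/def2-SVP: eight pairs out of ten stay within 0.7 kcal/mol; the ranking is kept in 297 of 312 ranked pairs; for a single reaction energy the median shift is 1.0 kcal/mol, two times the difference's 0.3 kcal/mol or more; whether either level is right in itself, these counts do not say.

For this pair the rule is off by 0.7 kcal/mol, a miss within the 0.7 kcal/mol that covers eight pairs in ten; the ranking is the same both times: the trifluoromethoxy member lies lower at B3LYP/def2-SVP and at B3LYP-D3(BJ)/def2-SVP.

How often such an estimate holds was counted on some computed cases of the class; for further cases it may hold less often.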